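What barrier does this step have in two kinds of calculation, and what do I allow for on a next step of the same kind?

Start with what the drawing offers: `CC(=O)/[CH:6]=[CH:3]/[CH:5]=[CH:4]\[CH:1]=[CH2:9]>>CC(=O)[C@H:6]1[CH2:9][CH:1]=[CH:4][CH:5]=[CH:3]1`. An acetyl group sits on C6, at one end of the carbon chain, and C6 also carries one hydrogen. The other end of the chain, C9, is a methylene carbon with two hydrogens and no substituent. The step drawn here, read from left to right, is a 6 pi electrocyclic ring closure.

Now walk along the reactant. It is an open chain of six carbons in the order C6, C3, C5, C4, C1, C9. Three carbon-carbon double bonds stand in it, C3-C6, C4-C5 and C9-C1, and two single bonds separate them, C5-C3 and C1-C4. Each of the inner atoms C3, C5, C4 and C1 bears one hydrogen and nothing else beyond its chain neighbours. The acetyl group is attached to C6 by a single bond, and none of its bonds is among those that change. The double bond C3-C6 is drawn trans, with the acetyl group and C5 on opposite sides. The central double bond C4-C5 is drawn cis, with C3 and C1 on the same side.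

Six bonds change. C9-C6 forms, joining the two ends of the chain, so a ring closes. C9-C1, C4-C5 and C3-C6 each drop to a single bond. C1-C4 and C5-C3 each rise to a double bond. The product has a new six-membered carbon ring, and no atom is lost. In it C6 bears the acetyl group and one hydrogen, with one configuration drawn at that carbon, and C9 is a ring methylene.

On geometries from B3LYP-D3(BJ)/def2-SVP throughout: electronic energies in the gas phase, with barriers from the reactant at its lowest located minimum. +1.1 kcal/mol: by so much this step's barrier moves from B3LYP-D3(BJ)/def2-SVP, 29.5 kcal/mol, to ωB97M-V/def2-TZVP, 30.6 kcal/mol. That move has a median of +1.8 kcal/mol in its class (171 steps computed alike) and runs from +1.0 kcal/mol to +3.1 kcal/mol in eight of ten: this step lies inside that span. For a next step of this class computed alike: add the class's median to the barrier at B3LYP-D3(BJ)/def2-SVP and allow for 1.3 kcal/mol: in eight of ten or more of these steps the sum lay that near the barrier at ωB97M-V/def2-TZVP. On this step itself 29.5 kcal/mol with the median added gives 31.3 kcal/mol, 0.7 kcal/mol from the 30.6 kcal/mol at ωB97M-V/def2-TZVP: within that allowance; with nothing added the two barriers lie 1.1 kcal/mol apart; this step is one of the 171 steps counted.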